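At the reactant end of the path stand the two partners, the nitrile ylide `[CH:3]#[N+:1][CH2-:2]` and the alkene `C[C:8](C(F)F)=[CH2:9]`. The step as drawn runs `[CH:3]#[N+:1][CH2-:2].C[C:8](C(F)F)=[CH2:9]>>C[C@:8]1(C(F)F)[CH2:2][N:1]=[CH:3][CH2:9]1`. The step drawn here, read from left to right, is a 1,3-dipolar cycloaddition of a nitrile ylide to an alkene.

The nitrile ylide is a chain of three heavy atoms. C3 stands at one end, joined to N1 by a triple bond; N1 bears a formal positive charge; the methylene end C2 bears a formal negative charge. In the alkene, the methylene end C9 is joined by a double bond to C8, and C8 carries a methyl group and a difluoromethyl group. The drawing joins the two ends of the chain to the two carbons of the alkene. Two bonds form, C3-C9 and C2-C8. C9-C8 drops to a single bond. N1-C2 is drawn as a single bond on both sides. The product `C[C@@:8]1(C(F)F)[CH2:9][CH:3]=[N:1][CH2:2]1` is a five-membered ring with one nitrogen and a carbon-nitrogen double bond. C8 stands in that ring with its methyl and difluoromethyl groups, and the formal charges on N1 and C2 are gone from the drawing.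

Energies and the place of the transition state come from the calculation. Unless something else is named, barriers are counted from the complex of the two partners and given in electronic energy, in the gas phase, at B3LYP-D3(BJ)/def2-SVP. Bond orders are Wiberg bond orders in the IAO basis.

The pairs of atoms to read along the path are C3 with C9 and C2 with C8. For these two pairs, the point at 25% of the stretch of the path in which the bonds change has an electronic energy at B3LYP-D3(BJ)/def2-SVP in the gas phase of 8.2 kcal/mol above the complex of the two partners, with 2.50 Å for C3-C9 (bond order 0.17), 2.65 Å for C2-C8 (0.12).

Where does the transition state lie? The transition state is reached at 36% of the stretch of the path in which the bonds change. How high does it stand? The calculation gives a barrier that comes to 9.2 kcal/mol above the complex of the two partners, in electronic energy at B3LYP-D3(BJ)/def2-SVP in the gas phase. Beside it stands a barrier that comes to 10.6 kcal/mol above the complex of the two partners, in electronic energy at ωB97M-V/def2-TZVP//B3LYP-D3(BJ)/def2-SVP in the gas phase. How far have the two forming bonds come at that point? At the transition state the two forming bonds stand, on average, at 24% of their change in bond order; under 40% counts as early and over 60% as late, so it is early; the per cent of the stretch measures something else, the place on the way. The path runs in one stage.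

Past the transition state, the pairs to read remain C3 with C9 and C2 with C8, and the point at 98% of the stretch of the path in which the bonds change has an electronic energy at B3LYP-D3(BJ)/def2-SVP in the gas phase of 50.4 kcal/mol below the complex of the two partners, with 1.59 Å for C3-C9 (bond order 0.97), 1.80 Å for C2-C8 (0.87). From the point at 98% of that stretch the energy has 15.2 kcal/mol yet to fall to the minimum at the product end of the path. Computed for the step is a reaction energy that comes to -65.6 kcal/mol between the minima at the two ends of the path, in electronic energy at B3LYP-D3(BJ)/def2-SVP in the gas phase. With the geometries unchanged, a better level, ωB97M-V/def2-TZVP, gives this step a reaction energy of -73.3 kcal/mol.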